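In `CC(=O)O/[C:2]([CH3:9])=[CH:4]/[CH:3]=[O:1]>>CC(=O)O[C:2](=[CH2:9])/[CH:4]=[CH:3]\[OH:1]`, H9-O1 forms. H9-C9 breaks. The step drawn here, read from left to right, is a [1,5] sigmatropic shift of hydrogen from a methyl group, cis to the carbonyl group, to the oxygen of an enone or enal, giving a dienol. The reactant is an enal: C3 carries a hydrogen and is double-bonded to O1, and a single bond joins C3 to C4, which is double-bonded to C2. C2 bears the methyl carbon C9, which holds H9, and the oxygen of an acetate ester. Across C2-C4 that ester oxygen stands trans to C3, and C9 stands cis to C3. H9 passes from C9 to O1. C9-C2 rises to a double bond, C2-C4 drops to a single bond, C4-C3 rises to a double bond, and C3-O1 drops to a single bond. In the product C9 is a methylene end, and O1, now a hydroxyl oxygen, stands cis to C2 across C4-C3. The barriers told here are electronic energies, all at B3LYP-D3(BJ)/def2-SVP; as its zero a barrier has the reactant at its lowest located minimum; the structures are the gas-phase ones throughout, and a solvent model is laid on them in single-point calculations. From the gas phase to a conductor-like polarizable continuum model of acetonitrile this step's barrier goes from 27.2 kcal/mol to 28.6 kcal/mol, and the shift is +1.4 kcal/mol. With 169 steps of this class counted, the barrier shifts by a median of +1.1 kcal/mol, in eight of ten steps by +0.7 kcal/mol to +1.5 kcal/mol; this step belongs to those counted and lies within that span. Turning to a further step of this class, the barrier in the gas phase plus 1.1 kcal/mol serves as the estimate of the one in the conductor-like model of acetonitrile; the margin that goes with the estimate is 0.4 kcal/mol (so far does the span reach from its median); the margin speaks of the shift alone and leaves open whether the continuum model is right. On the present step 27.2 kcal/mol plus 1.1 kcal/mol comes out at 28.3 kcal/mol, beside 28.6 kcal/mol computed in the conductor-like model of acetonitrile, a distance of 0.3 kcal/mol, inside the margin; had nothing been added, 1.4 kcal/mol would lie between the two.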